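Student: if I quote a barrier for this ring opening, how far does the number depend on the level I name with it?

Let us begin with what the structures show. The reactant `C[C:4]1=[C:5](O)[NH:3][CH2:8][CH2:1]1` is a ring of five atoms as drawn. C4 carries a methyl group and is double-bonded to C5, which carries a hydroxyl group. N3 sits between C5 and the methylene C8 and bears one hydrogen. C8 is joined to the other methylene, C1, and C1 is joined back to C4.

The product `C[C:4](/[C:5](O)=[NH+:3]\[CH2-:8])=[CH2:1]` is an open chain. One bond breaks: C8-C1 is lost. C1-C4 and C5-N3 rise to double bonds, while C5-C4 drops to a single bond. C1 ends as a terminal methylene carbon. In the drawing of the product N3 bears a positive formal charge and C8 a negative one, and the hydroxyl and methyl groups stay where they were. At the saddle point the reacting atoms form a ring of five atoms.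

Now your question needs energies, and these need a convention. Here it is: what follows is electronic energy at B3LYP-D3(BJ)/def2-SVP in the gas phase wherever nothing else is named, with each barrier counted from the minimum at the reactant end of the path. The saddle point and the minima on both sides were optimised at B3LYP-D3(BJ)/def2-SVP; every other level enters as a single point on those structures.

How high is the climb at each level? For this ring opening, the barrier in electronic energy above the minimum at the reactant end of the path in the gas phase, always with the saddle point and the minima on both sides as optimised at B3LYP-D3(BJ)/def2-SVP, comes to 51.2 kcal/mol at B3LYP-D3(BJ)/def2-SVP, 51.7 kcal/mol at B3LYP/def2-SVP and 58.2 kcal/mol at ωB97M-V/def2-TZVP.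

What does the dispersion term do? Between the two levels that share the name and the basis set, at B3LYP-D3(BJ)/def2-SVP, in electronic energy, the D3(BJ) dispersion term moves the barrier, counted from the minimum at the reactant end of the path, by 0.5 kcal/mol, which counts as about the same.

Where does the open chain lie relative to the ring? At the geometry's own level the step has a reaction energy in electronic energy between the minima at the two ends of the path at B3LYP-D3(BJ)/def2-SVP in the gas phase that comes to 42.8 kcal/mol. With the dispersion term left out the step has a reaction energy in electronic energy between the minima at the two ends of the path at B3LYP/def2-SVP//B3LYP-D3(BJ)/def2-SVP in the gas phase that comes to 42.8 kcal/mol. The third level gives a reaction energy in electronic energy between the minima at the two ends of the path at ωB97M-V/def2-TZVP//B3LYP-D3(BJ)/def2-SVP in the gas phase that comes to 51.2 kcal/mol.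

And how far does the barrier move on that last change of level? The comparison shows that going from B3LYP-D3(BJ)/def2-SVP to ωB97M-V/def2-TZVP//B3LYP-D3(BJ)/def2-SVP, in electronic energy in the gas phase, raises the barrier, counted from the minimum at the reactant end of the path, by 6.9 kcal/mol.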